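Two groups stand out on the reacting atoms of `C/[N+:8]([CH2-:2])=[CH:1]/C#N.CC(=O)O[CH:5]=[CH2:4]>>CC(=O)O[C@@H:5]1[C@@H:1](C#N)[N:8](C)[CH2:2][CH2:4]1`: a cyano group on C1 and an acetoxy group on C5. The step drawn here, read from left to right, is a 1,3-dipolar cycloaddition of an azomethine ylide to an alkene.

The ylide is `C/[N+:8]([CH2-:2])=[CH:1]/C#N`. Its nitrogen, N8, carries the formal positive charge and three carbon neighbours. One is a methyl group that no bond change touches. The second is C2, a methylene carbon with the formal negative charge. The third is C1, joined to N8 by a double bond and bearing one hydrogen and the cyano group.

The alkene is vinyl acetate, `CC(=O)O[CH:5]=[CH2:4]`. C5 bears one hydrogen and the oxygen of the acetoxy group, while C4 is a bare methylene end with two hydrogens. The carbonyl and the methyl group of the acetoxy unit take no part in the bond changes.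

Two bonds form in this step. C1-C5 joins the carbon that bears the cyano group to the carbon that bears the acetoxy group, and C2-C4 joins the two methylene carbons. C5-C4 drops to a single bond. The double bond between N8 and C1 is also drawn as a single bond in the product, and no bond breaks.

The product, `CC(=O)O[C@@H:5]1[C@@H:1](C#N)[N:8](C)[CH2:2][CH2:4]1`, is a neutral molecule with a new five-membered ring made of N8, C1, C5, C4 and C2. N8 now bears the methyl group as a neutral ring nitrogen, and the cyano and acetoxy groups stand on neighbouring ring carbons, C1 and C5, each drawn with a defined configuration.

Barriers from the complex of the two partners, in electronic energy, in the gas phase, on geometries optimised at B3LYP-D3(BJ)/def2-SVP. The transition state computed for this step is the endo one. From the separated molecules this step's barrier at B3LYP-D3(BJ)/def2-SVP reads 0.4 kcal/mol; they first bind to a complex 7.3 kcal/mol below them, and from that complex the barriers here are counted. Keep basis-set superposition in mind: with a double-zeta basis, partners that sit close use each other's basis functions, so the complex and the saddle point both come out a few kcal/mol too low relative to the separated molecules. This step's barrier is 7.7 kcal/mol at B3LYP-D3(BJ)/def2-SVP and 9.4 kcal/mol at B3LYP-D3(BJ)/def2-TZVP: it moves by +1.7 kcal/mol. The 308 steps of its class computed alike show +1.4 kcal/mol in the median for that change, eight of ten between +0.8 kcal/mol and +1.9 kcal/mol: this step lies inside that span. What to allow for on a next step of this class computed alike: 0.6 kcal/mol around the barrier at B3LYP-D3(BJ)/def2-SVP with the class's median added, as in eight of ten or more of these steps. For this step the sum is 9.1 kcal/mol and the barrier at B3LYP-D3(BJ)/def2-TZVP 9.4 kcal/mol: 0.3 kcal/mol apart, within the allowance; taken as it is, the barrier at B3LYP-D3(BJ)/def2-SVP misses that at B3LYP-D3(BJ)/def2-TZVP by 1.7 kcal/mol; this step is itself among the 308 steps counted.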